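In this case the forecaster could see the two structures, the bonds that change, the level of theory and the medium, and it could see no number from the calculation. The step as drawn is `C[C:3](C)=[N:6][CH2:4][NH:5]C>>C[C:3](C)([N:6]=[CH2:4])[NH:5]C`. Read from the drawing, the methylamino group on C4 moves to the imine carbon C3. In the reactant, N5 carries a methyl group and a hydrogen and is bonded to C4. C3 carries two methyl groups and is double-bonded to N6, and N6 is bonded to C4. The bond C4-N5 breaks and the bond N5-C3 forms. C3-N6 drops to a single bond, and C4-N6 rises to a double bond. The reacting atoms C3, N6, C4 and N5 form a ring of four atoms at the transition state. The drawing leaves open how high the saddle point stands and what it looks like.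

The forecaster reasoned that a shift of this kind across three atoms has no favourable orbital pathway in a simple hydrocarbon. It thought that the lone pair on N6 would soften this somewhat. The forecaster argued that the four-centre arrangement with a nitrogen bridging two carbons should still govern the barrier. The forecaster judged the ketimine of the reactant to be well stabilised. It reasoned that the terminal methylene imine of the product should be less stabilised. The forecaster thought that the two methyl groups on C3 would hinder the approach of N5 and would push the forming of N5-C3 to a later stage. The forecaster concluded that the transition state should lie late along the path and should resemble the product. The forecaster pictured C4-N5 at the transition state as stretched further than N5-C3 is still short of its final length. It expected both distances to be long, with C4-N5 the longer.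

For what follows, the level is M06-2X/def2-TZVP//B3LYP-D3(BJ)/def2-SVP in the gas phase and the energies are given in electronic energy, unless something else is named; a barrier is counted from the minimum at the reactant end of the path. The height of the saddle point is the opening question. The barrier in electronic energy above the minimum at the reactant end of the path in the gas phase, always with the saddle point and the minima on both sides as optimised at B3LYP-D3(BJ)/def2-SVP, comes to 59.1 kcal/mol at B3LYP-D3(BJ)/def2-SVP, 56.5 kcal/mol at ωB97M-V/def2-TZVP and 57.3 kcal/mol at M06-2X/def2-TZVP. The blind forecast of 38.0 kcal/mol for the barrier in electronic energy above the minimum at the reactant end of the path at M06-2X/def2-TZVP//B3LYP-D3(BJ)/def2-SVP in the gas phase came out 19.3 kcal/mol too low. The optimised end points give a reaction energy in electronic energy between the minima at the two ends of the path at M06-2X/def2-TZVP//B3LYP-D3(BJ)/def2-SVP in the gas phase that comes to 1.5 kcal/mol.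

Now the distances. The bond that breaks starts with a C4-N5 distance of 1.46 Å at the reactant end of the path. The optimised saddle point has a C4-N5 distance of 1.72 Å at the transition state, and the forecast of 2.10 Å for C4-N5 came out 0.38 Å too long. The bond that forms stands at an N5-C3 distance of 1.62 Å, and the forecast of 1.90 Å for N5-C3 came out 0.28 Å too long. At the close of the path this bond ends with an N5-C3 distance of 1.46 Å at the product end of the path.

The electronic structure of the saddle point needs a definition: by bond order is meant the Wiberg bond order in the IAO basis, by charge the IAO charge, at B3LYP-D3(BJ)/def2-SVP. The two bonds to N5 carry an N5-C3 bond order of 0.81 at the transition state and a C4-N5 bond order of 0.68. The two bonds to N6 carry a C3-N6 bond order of 1.07 and a C4-N6 bond order of 1.30. On the migrating nitrogen N5, the calculation has -0.40 e on N5 at the reactant end of the path and -0.21 e on N5 at the transition state. The receiving carbon C3 goes from 0.20 e on C3 at the reactant end of the path to 0.28 e on C3 at the transition state.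

As to how the path is travelled, the path runs in one stage. N5-C3 stands at 81% of its change in bond order at the transition state, and C4-N5 stands at 33% of its change in bond order. Along the path C4-N5 lags behind N5-C3. The forming of N5-C3 thus comes earlier than the forecaster expected. The calculation also assigns a synchronicity of 0.58 at the transition state. On average the two forming and breaking bonds stand at 57% of their change in bond order at the transition state. The blind forecast that the transition state would be late does not hold: the saddle point is central.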